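As drawn, the step reads `Cl[C:7]#[N+:5][O-:9].CN(C)[C:4]#[N:2]>>CN(C)[c:4]1[o:9][n:5][c:7](Cl)[n:2]1`. Start with what sits on the reacting atoms. On the left, C7 carries the chlorine and is triple-bonded to N5. N5 bears a formal positive charge, and O9, attached to N5, bears the formal negative charge. In the second molecule, C4 carries the dimethylamino group, joined through that group's nitrogen, and C4 is triple-bonded to N2. The product is a five-membered ring holding two carbons, two nitrogens and one oxygen. Reading the labels around it, two new bonds are needed: C7-N2 and O9-C4. The chlorine stays on C7 and the dimethylamino group stays on C4, with N2 between those two carbons in the ring.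

As drawn, from left to right, this step is a 1,3-dipolar cycloaddition of a nitrile oxide to a nitrile.

A synthetic chemist tends to ask for the barrier as if it were one number, yet one saddle point can be quoted as several, all correct. How high is the pass between these two molecules and the ring? What happens to that figure with another kind of energy, another method or another surrounding medium?

For the height of the pass, energies are given in electronic energy at ωB97M-V/def2-TZVP//B3LYP-D3(BJ)/def2-SVP in the gas phase, unless something else is named, and a barrier is counted from the separated molecules. On that basis the calculation gives a barrier of 8.5 kcal/mol in electronic energy above the separated molecules at ωB97M-V/def2-TZVP//B3LYP-D3(BJ)/def2-SVP in the gas phase.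

Now for the other kinds of energy, starting from that bare figure. Next comes a barrier of 9.3 kcal/mol in electronic energy with zero-point energy above the separated molecules at ωB97M-V/def2-TZVP//B3LYP-D3(BJ)/def2-SVP in the gas phase. Then comes a barrier of 8.3 kcal/mol in enthalpy above the separated molecules at ωB97M-V/def2-TZVP//B3LYP-D3(BJ)/def2-SVP in the gas phase. Turning to free energy, the calculation arrives at a barrier of 21.9 kcal/mol in free energy (harmonic, 1 atm) above the separated molecules at ωB97M-V/def2-TZVP//B3LYP-D3(BJ)/def2-SVP in the gas phase.

The treatment of low modes after Grimme gives each vibration an entropy between that of a harmonic oscillator and that of a free rotor, the softer the vibration the closer to the rotor, and it leaves zero-point energy and enthalpy harmonic. Counting the vibrations that way, the saddle point stands at a barrier of 21.5 kcal/mol in free energy (low modes after Grimme, 1 atm) above the separated molecules at ωB97M-V/def2-TZVP//B3LYP-D3(BJ)/def2-SVP in the gas phase.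

The standard state is the remaining choice. A change of standard state leads to a barrier of 20.0 kcal/mol in free energy (harmonic, 1 M) above the separated molecules at ωB97M-V/def2-TZVP//B3LYP-D3(BJ)/def2-SVP in the gas phase. With the low modes treated as described, that change leads to a barrier of 19.6 kcal/mol in free energy (low modes after Grimme, 1 M) above the separated molecules at ωB97M-V/def2-TZVP//B3LYP-D3(BJ)/def2-SVP in the gas phase.

What do other methods say about the same structures? With the saddle point and the minima on both sides kept as optimised at B3LYP-D3(BJ)/def2-SVP, the barrier in electronic energy above the separated molecules in the gas phase comes to 5.4 kcal/mol at B3LYP-D3(BJ)/def2-SVP, 7.9 kcal/mol at B3LYP/6-31G(d), 2.9 kcal/mol at B3LYP-D3(BJ)/6-31G(d), 8.4 kcal/mol at M06-2X/6-311+G(d,p) and 8.5 kcal/mol at ωB97M-V/def2-TZVP. Set against the level of the geometries, going from B3LYP-D3(BJ)/def2-SVP to B3LYP/6-31G(d)//B3LYP-D3(BJ)/def2-SVP, in electronic energy in the gas phase, raises the barrier, counted from the separated molecules, by 2.5 kcal/mol. Second in that comparison, going from B3LYP-D3(BJ)/def2-SVP to B3LYP-D3(BJ)/6-31G(d)//B3LYP-D3(BJ)/def2-SVP, in electronic energy in the gas phase, lowers the barrier, counted from the separated molecules, by 2.5 kcal/mol. Third, going from B3LYP-D3(BJ)/def2-SVP to M06-2X/6-311+G(d,p)//B3LYP-D3(BJ)/def2-SVP, in electronic energy in the gas phase, raises the barrier, counted from the separated molecules, by 3.0 kcal/mol.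

Last comes the surrounding medium, with two continuum models for each of two solvents. For the first solvent, going from the gas phase to a conductor-like polarizable continuum model of toluene at B3LYP-D3(BJ)/def2-SVP, in electronic energy, raises the barrier, counted from the separated molecules, by 2.4 kcal/mol. Its second model adds this: going from the gas phase to the SMD (solvation model based on density) continuum model of toluene at B3LYP-D3(BJ)/def2-SVP, in electronic energy, raises the barrier, counted from the separated molecules, by 2.8 kcal/mol. For the other solvent, going from the gas phase to a conductor-like polarizable continuum model of acetonitrile at B3LYP-D3(BJ)/def2-SVP, in electronic energy, raises the barrier, counted from the separated molecules, by 4.5 kcal/mol. Its second model adds this: going from the gas phase to the SMD (solvation model based on density) continuum model of acetonitrile at B3LYP-D3(BJ)/def2-SVP, in electronic energy, raises the barrier, counted from the separated molecules, by 4.2 kcal/mol.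

And where does the step lead? This step has a reaction energy in electronic energy between the minima at the two ends of the path at B3LYP-D3(BJ)/def2-SVP in the gas phase that comes to -65.2 kcal/mol. It also has a reaction energy in electronic energy between the minima at the two ends of the path at ωB97M-V/def2-TZVP//B3LYP-D3(BJ)/def2-SVP in the gas phase that comes to -71.7 kcal/mol.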